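The reactant `[H]/N=[C:8]([C:4](C)=O)/[CH:5]=[C:9](\C)N` carries on C8 an imine nitrogen with its hydrogen, the acetyl carbon C4 and the vinylic carbon C5. C5 is doubly bonded to C9, and C9 bears a methyl group and an amino group. C4 is a carbonyl carbon with a methyl group of its own. In the product `C[C:4](=O)[C:9](C)(N)[CH:5]=[C:8]=N` the acetyl group stands on C9, which now holds four substituents: the acetyl carbon, the methyl group, the amino group and C5.

Read off the drawn structures, the step is a shift of the acetyl group along the chain from C8 across C5 to C9. C4-C9 forms and C4-C8 breaks. C9-C5 drops to a single bond, and C8-C5 rises to a double bond, so that C8 ends up doubly bonded to both C5 and nitrogen. At the saddle point the reacting atoms C4, C8, C5 and C9 form a ring of four atoms.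

The saddle point and the minima on both sides of it were optimised at B3LYP-D3(BJ)/def2-SVP; every other level enters as a single point on those geometries. A word on convention is needed here: unless something else is named, an energy here is an electronic energy at B3LYP-D3(BJ)/def2-SVP in the gas phase, and a barrier is counted from the minimum at the reactant end of the path.

Two things are open. How high is the barrier for moving an acetyl group in this way? And by how much does the number differ when the same geometries are evaluated at another level?

The shifts are taken up ahead of the barriers. For the dispersion term alone, at B3LYP-D3(BJ)/def2-SVP, in electronic energy, the D3(BJ) dispersion term lowers the barrier, counted from the minimum at the reactant end of the path, by 1.2 kcal/mol. For the next level, going from B3LYP-D3(BJ)/def2-SVP to M06-2X/def2-TZVP//B3LYP-D3(BJ)/def2-SVP, in electronic energy in the gas phase, raises the barrier, counted from the minimum at the reactant end of the path, by 4.3 kcal/mol. For the remaining one, going from B3LYP-D3(BJ)/def2-SVP to ωB97M-V/def2-TZVP//B3LYP-D3(BJ)/def2-SVP, in electronic energy in the gas phase, raises the barrier, counted from the minimum at the reactant end of the path, by 4.7 kcal/mol.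

Now the barriers themselves, level by level: on the geometries optimised at B3LYP-D3(BJ)/def2-SVP, the saddle point's and those of the minima on both sides, the barrier in electronic energy above the minimum at the reactant end of the path in the gas phase comes to 65.3 kcal/mol at B3LYP-D3(BJ)/def2-SVP, 66.5 kcal/mol at B3LYP/def2-SVP, 69.6 kcal/mol at M06-2X/def2-TZVP and 70.0 kcal/mol at ωB97M-V/def2-TZVP.

What of the energy of the product end relative to the reactant end? The calculation yields a 16.0 kcal/mol reaction energy in electronic energy between the minima at the two ends of the path at B3LYP-D3(BJ)/def2-SVP in the gas phase. With the dispersion term left out the result is a 16.4 kcal/mol reaction energy in electronic energy between the minima at the two ends of the path at B3LYP/def2-SVP//B3LYP-D3(BJ)/def2-SVP in the gas phase. The third level in the series has a 12.5 kcal/mol reaction energy in electronic energy between the minima at the two ends of the path at M06-2X/def2-TZVP//B3LYP-D3(BJ)/def2-SVP in the gas phase. The fourth returns a 12.6 kcal/mol reaction energy in electronic energy between the minima at the two ends of the path at ωB97M-V/def2-TZVP//B3LYP-D3(BJ)/def2-SVP in the gas phase.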